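`C[C:5]#[CH:2].Cl[B:7](Cl)[Cl:8]>>C/[C:5](=[CH:2]/[B:7](Cl)Cl)[Cl:8]`

`FC(F)(F)[C:5]#[CH:2].Cl[B:7](Cl)[Cl:8]>>FC(F)(F)/[C:5](=[CH:2]/[B:7](Cl)Cl)[Cl:8]`

Read from left to right, both reactions drawn here are of one class: each is a haloboration of an alkyne, boron and the halogen adding to one side over four centres.

The one change between the two drawings is the group on C5: a methyl group in the methyl member, a trifluoromethyl group in the trifluoromethyl member. That group sits directly on a reacting atom: C5 is one end of the alkyne and takes on a new bond. The alkyne is propyne in the methyl member and trifluoropropyne in the trifluoromethyl member, with one hydrogen on the terminal carbon, C2, in each. The partner is boron trichloride in both reactions, with boron B7 carrying three chlorines, one of them Cl8.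

Two bonds form and one breaks, in both reactions alike. C2-B7 forms, so boron ends up on the terminal carbon. C5-Cl8 forms, so a chlorine ends up on the carbon that carries the group. B7-Cl8 breaks, and the other two chlorines stay on B7. C2-C5 is drawn as a triple bond in the alkyne and as a double bond in the product.

Each product is an alkenyl dichloroborane. C2 carries its hydrogen and the boron, and C5 carries Cl8 and the group. B7 and Cl8 stand on the same side of the double bond, with the group on C5 across from boron.

One set of geometries, from B3LYP-D3(BJ)/def2-SVP, serves both kinds of energy, and the harmonic frequencies come from there too; no lower barrier is named where the two lie within 1.0 kcal/mol; either member's barrier starts from the separated molecules; the level and the medium stay the same throughout: B3LYP-D3(BJ)/def2-SVP, in the gas phase; a free energy here means 298.15 K and an ideal gas at 1 atm for every molecule; at the saddle point the two molecules move as one: of two molecules' translation and rotation only one molecule's is left, and the free energy counts that loss where the electronic energy does not.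

For the methyl member the barrier in electronic energy is 9.3 kcal/mol, for the trifluoromethyl member it is 19.8 kcal/mol; between the two lies a gap of 10.5 kcal/mol, the methyl member being the lower.

The barriers in free energy are 20.5 kcal/mol for the methyl member and 30.9 kcal/mol for the trifluoromethyl member: the methyl member has the lower barrier, by 10.4 kcal/mol.

The methyl member's barrier moves by +11.2 kcal/mol from electronic energy to free energy, the trifluoromethyl member's by +11.1 kcal/mol; the gap, the trifluoromethyl member's barrier less the methyl member's, goes from +10.5 kcal/mol to +10.4 kcal/mol: a move of 0.1 kcal/mol.

Among 35 counted pairs that 39 reactions of the class form, by size, the median move is 12.2 kcal/mol for a barrier and 0.5 kcal/mol for a gap, and eight gaps of ten move by 1.0 kcal/mol or less; where the gap is called in electronic energy, in 30 pairs, the order holds in free energy in 29, turns in none and is too close to call in 1; this pair is one of those counted.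

Turning to a further pair of the class, take the gap in electronic energy as the estimate of the gap in free energy, usually to within 1.0 kcal/mol; against a gap's 0.5 kcal/mol, a barrier's own median move is 12.2 kcal/mol: twice as much or more; the 1.0 kcal/mol comes from the spread of the gaps' moves and says nothing of the error of the harmonic treatment.

Here the gap moves by 0.1 kcal/mol, which is within the allowance of 1.0 kcal/mol; the methyl member has the lower barrier in electronic energy and in free energy alike: the order holds.

How often such an estimate holds was counted on some computed cases of the class; for further cases it may hold less often.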